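The bonds to be made and broken can be read from the reaction `C[C:8](/[CH:2]=[C:3](/c1ccncc1)[CH:7]=[CH2:5])=[C:4]=O>>C[C:8]1=[CH:2][C:3](c2ccncc2)=[CH:7][CH2:5][C:4]1=O`. As drawn, from left to right, this step is a six-electron ring closure of a dienylketene to a cyclohexa-2,4-dienone. One bond forms, C4-C5, and the drawn structures show none that breaks outright; the other five changes are changes of bond order along a chain of labelled carbons. In the reactant `[CH2:5]=[CH:7]/[C:3](=[CH:2]\[C:8](C)=[C:4]=O)c1ccncc1` that open chain runs C4, C8, C2, C3, C7, C5. C4 is the carbonyl carbon of the ketene unit: it carries the oxygen by a double bond and is also doubly bonded to C8. C8 bears a methyl group and is joined by a single bond to C2, a carbon with one hydrogen. C2 is doubly bonded to C3, and C3 carries the pyridine ring, attached through the ring carbon para to the ring nitrogen. C3 is singly bonded to C7, which bears one hydrogen, and C7 is doubly bonded to C5, the terminal methylene carbon. The two ends of the chain are therefore C4 and C5, and C4-C5 is the new bond. C4-C8 drops to a single bond and C8-C2 rises to a double bond. C2-C3 drops to a single bond, C3-C7 rises to a double bond, and C7-C5 drops to a single bond. The product `C[C:8]1=[CH:2][C:3](c2ccncc2)=[CH:7][CH2:5][C:4]1=O` has a new six-membered carbon ring, in which C4 is a ring carbonyl carbon bonded to C5 and C8, and C5 is a ring methylene carbon. The methyl group remains on C8, the pyridine ring remains on C3, and every hydrogen remains on its carbon. The geometries come from B3LYP-D3(BJ)/def2-SVP; the barriers, electronic energies in the gas phase, count from the minimum at the reactant end of the path. From B3LYP-D3(BJ)/def2-SVP to B3LYP-D3(BJ)/def2-TZVP this step's barrier goes from 6.3 kcal/mol to 7.2 kcal/mol: by +0.9 kcal/mol. Eight of ten of the 56 steps of its class computed alike show a move between +0.9 kcal/mol and +1.2 kcal/mol, with a median of +1.0 kcal/mol: this step lies at the lower edge of that span. A next step of this class computed alike: its barrier at B3LYP-D3(BJ)/def2-SVP plus the class's median, give or take 0.2 kcal/mol, is what to expect at B3LYP-D3(BJ)/def2-TZVP: it held in eight of ten or more of these steps. For this step the sum is 7.3 kcal/mol and the barrier at B3LYP-D3(BJ)/def2-TZVP 7.2 kcal/mol: 0.1 kcal/mol apart, within the allowance; with nothing added the two barriers lie 0.9 kcal/mol apart; this step is one of the 56 steps counted.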